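I start with the drawing. `Fc1cccc([N:7]=[N+:2]=[N-:8])c1.O=C[CH:1]=[CH2:6]>>O=C[C@H:1]1[N:8]=[N:2][N:7](c2cccc(F)c2)[CH2:6]1`. The azide `[N-:8]=[N+:2]=[N:7]c1cccc(F)c1` carries an aryl ring with a fluorine on N7. N2 sits in the middle, and N8 is the bare terminal nitrogen. The alkene `[CH2:6]=[CH:1]C=O` has a formyl group on C1, and C6 is an unsubstituted methylene end. I read off what must happen. N7-C6 forms and N8-C1 forms, two new bonds. C6-C1 drops to a single bond, and so does N2-N7. The product is a ring of five atoms: N7, N2, N8, C1 and C6.

The azide stays the same in all four members. Only the group on C1 changes, and it sits directly on a reacting atom. The methoxy member starts from `[CH2:6]=[CH:1]OC`, with a singly bonded oxygen on C1 and a methyl group on that oxygen. The cyanomethyl member starts from `[CH2:6]=[CH:1]CC#N`, with a saturated carbon on C1 and the cyano group on that carbon. The nitro member starts from `[CH2:6]=[CH:1][N+](=O)[O-]`, with the nitrogen of the nitro group on C1. So I make three groups. Formyl and nitro each put an atom double-bonded to oxygen on C1. Methoxy puts oxygen there. Cyanomethyl puts a saturated carbon there.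

The forecaster reasoned that this placement of the new bonds would suit an electron-poor alkene, with N8 attacking the carbon that carries the withdrawing group. The forecaster reasoned that the barrier would fall as the group on C1 withdrew more strongly, and that a donor there would raise it. The forecaster judged that the nitro group would be the strongest conjugated acceptor and would give the lowest barrier. The forecaster expected that the formyl group would come second as a somewhat weaker conjugated acceptor. The forecaster thought that the cyanomethyl group would act only inductively through its saturated carbon and would come third. The forecaster expected that the methoxy group would give the highest barrier because a donor on C1 would mismatch the terminal nitrogen.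

Before any energy I fix the convention: unless something else is named, barriers are counted from the separated molecules and given in electronic energy, in the gas phase, at ωB97M-V/def2-TZVP//B3LYP-D3(BJ)/def2-SVP. What do the four barriers come to? The blind forecast that the barriers would rise in the order the nitro member, the formyl member, the cyanomethyl member and the methoxy member holds: in rising order of the barrier in electronic energy above the separated molecules at ωB97M-V/def2-TZVP//B3LYP-D3(BJ)/def2-SVP in the gas phase: the nitro member, 15.9 kcal/mol; the formyl member, 17.0 kcal/mol; the cyanomethyl member, 18.4 kcal/mol; the methoxy member, 23.7 kcal/mol. The series spans a range of 7.8 kcal/mol between the lowest and the highest value of the barrier in electronic energy above the separated molecules at ωB97M-V/def2-TZVP//B3LYP-D3(BJ)/def2-SVP in the gas phase in the series.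

Now I look at the saddle points themselves, and I need the terms for that: bond orders are Wiberg bond orders in the IAO basis and charges are IAO charges, at B3LYP-D3(BJ)/def2-SVP. Where on the path do they stand? The transition state is early in all four members. I want a figure for that. On average the two forming bonds stand at 35% of their change in bond order at the transition state of the formyl member. Next, on average the two forming bonds stand at 35% of their change in bond order at the transition state of the methoxy member. How evenly do the two new bonds move? In rising order of the synchronicity at the transition state: the formyl member, 0.87, and the nitro member, 0.89, about the same; the cyanomethyl member, 0.97, and the methoxy member, 0.99, about the same.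

I turn to the charges, beginning with the substituted carbon. In rising order of the charge on C1 at the transition state: the formyl member, -0.22 e; the cyanomethyl member, -0.14 e, and the nitro member, -0.13 e, about the same; the methoxy member, 0.06 e. Does the charge on C1 at the transition state go along with the barrier?

Among the four members, in four of the five pairs that differ in both, the lower barrier in electronic energy above the separated molecules at ωB97M-V/def2-TZVP//B3LYP-D3(BJ)/def2-SVP in the gas phase goes with the more negative charge on C1 at the transition state, in the other one with the more positive; in one further pair the barrier differs though that charge does not.

The charge on C6 comes next. Two members first: I read a charge of -0.20 e on C6 at the transition state of the formyl member and a charge of -0.22 e on C6 at the transition state of the nitro member. The other two come with a charge of -0.25 e on C6 at the transition state of the cyanomethyl member and a charge of -0.27 e on C6 at the transition state of the methoxy member. Does the charge on C6 at the transition state go along with the barrier?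

Among the four members, in every pair that differs in both, the lower barrier in electronic energy above the separated molecules at ωB97M-V/def2-TZVP//B3LYP-D3(BJ)/def2-SVP in the gas phase goes with the less negative charge on C6 at the transition state; in two further pairs the barrier differs though that charge does not.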